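`COC(=O)C[C:7]#[C:1][CH2:5][O:9][S:3]C`

C7-S3 has to form and C5-O9 has to break in `COC(=O)C[C:7]#[C:1][CH2:5][O:9][S:3]C>>COC(=O)C[C:7](=[C:1]=[CH2:5])[S@:3](C)=[O:9]`. The step drawn here, read from left to right, is a [2,3]-sigmatropic rearrangement of a propargylic sulfenate to an allenyl sulfoxide. On the left, S3 carries a methyl group and is tied through O9 to C5, while C7 and C1 share the triple bond and C7 bears the chain with the ester group. On the right, S3 is bonded to C7 and still carries its methyl group, and O9 stays on S3 alone. C1-C5 rises to a double bond, O9-S3 rises to a double bond, and C7-C1 is drawn triple on the left and double on the right, so C7, C1 and C5 make up the allene.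

As a synthetic chemist I want two numbers from this: the barrier and the reaction energy. How high is the barrier? How far do both numbers differ from level to level? Does the reaction energy keep one sign across these levels?

The saddle point and the minima on both sides were optimised at B3LYP-D3(BJ)/def2-SVP in the gas phase, and at that saddle point the reacting atoms form a ring of five atoms. Every other level here is a single point on those structures. Unless something else is named, barriers are counted from the reactant at its lowest located minimum and given in electronic energy, in the gas phase, at B3LYP-D3(BJ)/def2-SVP. The calculation gives this step a 22.3 kcal/mol barrier at B3LYP-D3(BJ)/def2-SVP in the gas phase, in electronic energy, above the reactant at its lowest located minimum. For the overall change it has a reaction energy of 3.4 kcal/mol at B3LYP-D3(BJ)/def2-SVP in the gas phase, in electronic energy, between the reactant and the product, each at its lowest located minimum.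

Start by swapping the basis set and keeping the functional: this single point has a 20.4 kcal/mol barrier at B3LYP-D3(BJ)/6-31G(d)//B3LYP-D3(BJ)/def2-SVP in the gas phase, in electronic energy, above the reactant at its lowest located minimum. Its energy balance is a reaction energy of 0.9 kcal/mol at B3LYP-D3(BJ)/6-31G(d)//B3LYP-D3(BJ)/def2-SVP in the gas phase, in electronic energy, between the reactant and the product, each at its lowest located minimum. From B3LYP-D3(BJ)/def2-SVP to B3LYP-D3(BJ)/6-31G(d)//B3LYP-D3(BJ)/def2-SVP the barrier, counted from the reactant at its lowest located minimum, falls by 1.9 kcal/mol; both barriers are in electronic energy in the gas phase.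

A different functional on that basis set brings a 28.6 kcal/mol barrier at M06-2X/6-31G(d)//B3LYP-D3(BJ)/def2-SVP in the gas phase, in electronic energy, above the reactant at its lowest located minimum. The product side there comes with a reaction energy of 6.7 kcal/mol at M06-2X/6-31G(d)//B3LYP-D3(BJ)/def2-SVP in the gas phase, in electronic energy, between the reactant and the product, each at its lowest located minimum. From B3LYP-D3(BJ)/def2-SVP to M06-2X/6-31G(d)//B3LYP-D3(BJ)/def2-SVP the barrier, counted from the reactant at its lowest located minimum, rises by 6.3 kcal/mol; both barriers are in electronic energy in the gas phase.

Back on the basis set of the geometry, another functional gives a 28.7 kcal/mol barrier at ωB97X-D/def2-SVP//B3LYP-D3(BJ)/def2-SVP in the gas phase, in electronic energy, above the reactant at its lowest located minimum, along with a reaction energy of 6.4 kcal/mol at ωB97X-D/def2-SVP//B3LYP-D3(BJ)/def2-SVP in the gas phase, in electronic energy, between the reactant and the product, each at its lowest located minimum. From B3LYP-D3(BJ)/def2-SVP to ωB97X-D/def2-SVP//B3LYP-D3(BJ)/def2-SVP the barrier, counted from the reactant at its lowest located minimum, rises by 6.4 kcal/mol; both barriers are in electronic energy in the gas phase.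

Holding that functional and swapping the basis set yields a 22.3 kcal/mol barrier at ωB97X-D/def2-TZVP//B3LYP-D3(BJ)/def2-SVP in the gas phase, in electronic energy, above the reactant at its lowest located minimum, along with a reaction energy of -5.3 kcal/mol at ωB97X-D/def2-TZVP//B3LYP-D3(BJ)/def2-SVP in the gas phase, in electronic energy, between the reactant and the product, each at its lowest located minimum. From B3LYP-D3(BJ)/def2-SVP to ωB97X-D/def2-TZVP//B3LYP-D3(BJ)/def2-SVP the barrier, counted from the reactant at its lowest located minimum, moves by 0.0 kcal/mol: the two values count as about the same; both barriers are in electronic energy in the gas phase.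

The final level keeps that basis set under another functional and has a 22.2 kcal/mol barrier at ωB97M-V/def2-TZVP//B3LYP-D3(BJ)/def2-SVP in the gas phase, in electronic energy, above the reactant at its lowest located minimum, along with a reaction energy of -4.7 kcal/mol at ωB97M-V/def2-TZVP//B3LYP-D3(BJ)/def2-SVP in the gas phase, in electronic energy, between the reactant and the product, each at its lowest located minimum. From B3LYP-D3(BJ)/def2-SVP to ωB97M-V/def2-TZVP//B3LYP-D3(BJ)/def2-SVP the barrier, counted from the reactant at its lowest located minimum, moves by 0.1 kcal/mol: the two values count as about the same; both barriers are in electronic energy in the gas phase.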